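Start with what stands at the reacting atoms, as drawn: `COC(=O)C[C:9]#[N+:3][S-:7].COC(=O)[CH:8]=[CH2:6]>>COC(=O)C[C:9]1=[N:3][S:7][CH2:6][C@H:8]1C(=O)OC`. On the left you have two molecules. Take `COC(=O)C[C:9]#[N+:3][S-:7]`. Its chain ends in S7, which carries the formal negative charge and is bonded to N3, and N3 carries the formal positive charge. N3 is joined to C9 by a triple bond. What sits on C9? A methylene group, and that methylene carries a methyl ester. So the ester group of this partner stands one carbon away from C9. S7 bears no group at all. Now the alkene `[CH2:6]=[CH:8]C(=O)OC`. C8 bears one hydrogen and, directly, a methyl ester. C6 is a methylene end with two hydrogens and no other group. One alkene carbon therefore carries the ester group, and the other carries only hydrogens.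

As drawn, from left to right, this step is a 1,3-dipolar cycloaddition of a nitrile sulfide to an alkene.

Which atoms meet? Read the labels across the arrow. C9 ends up bonded to C8, and S7 ends up bonded to C6. So C9-C8 forms, a new bond between two carbons, and S7-C6 forms, a new bond between sulfur and carbon. Those are the two bonds that form, and none breaks. What happens to the bonds that were there already? C9-N3 is drawn triple on the left and double on the right, and C8-C6 drops to a single bond. And the formal charges? The product `COC(=O)C[C:9]1=[N:3][S:7][CH2:6][C@H:8]1C(=O)OC` is drawn with none: N3 and S7 are both neutral there. Walk round it and you count a ring of five atoms: C9, N3, S7, C6 and C8, with C8 joined back to C9. What does each ring atom carry? C9 still bears the methylene with its methyl ester, and it is doubly bonded to N3. S7 links N3 to C6. C6 still has its two hydrogens. C8 still bears its hydrogen and its methyl ester, and the product is drawn with a defined configuration at that carbon. The two ester groups thus end up on neighbouring ring positions, one directly on C8 and one a carbon away from C9.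

A bond's progress is the share made of its change in Wiberg bond order from end to end of the path; the energies, electronic, in the gas phase, at B3LYP-D3(BJ)/def2-SVP, count from the complex of the two partners. This step's barrier is 8.0 kcal/mol and its reaction energy -34.8 kcal/mol. The saddle point in numbers: C9-C8 2.31 Å (bond order 0.24) and S7-C6 2.59 Å (bond order 0.34). The 410 steps of its class, computed alike, have a median of 27% for how far the two forming bonds have come at the saddle point, and eight of ten lie between 22% and 32%; here it is 29% on the mean: this step lies inside that span. Halved at the median of their reaction energies, -33.6 kcal/mol, these steps show a median of 26% at the saddle points of the more downhill half and of 29% in the other half: in this class the bonds have come less far at the saddle points of the more downhill steps; this step is of the more downhill half. Three classes, computed alike and ordered by their median reaction energies, each with that median and, behind it, the median of how far the bonds have come at its saddle points: this step's own class, 410 steps: -33.6 kcal/mol, 27%; 195 steps of the kind a rearrangement of an isocyanide to a nitrile: -19.3 kcal/mol, 61%; 49 steps of the kind a loss of carbon monoxide from a pyrrole-2,3-dione to an imidoylketene: +39.7 kcal/mol, 75%. In this step's class the bonds have come within 5 points of the class's median in eight of ten or more of the steps: so much to allow for on a next step of the class; less far the more downhill that next step is. This step's reaction energy is better taken from ωB97M-V/def2-TZVP, which on the same geometries gives -45.0 kcal/mol. At ωB97M-V/def2-TZVP the median reaction energy for this step's class would be about -44 kcal/mol in place of -33.6 kcal/mol. At ωB97M-V/def2-TZVP the median reaction energy for the loss of carbon monoxide from a pyrrole-2,3-dione to an imidoylketene would be about +31 kcal/mol in place of +39.7 kcal/mol.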